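`C/[N+:6]([CH2-:4])=[CH:1]/C#N.COC[CH:8]=[CH2:7]>>COC[C@H:8]1[CH2:4][N:6](C)[C@H:1](C#N)[CH2:7]1`

`C/[N+:6]([CH2-:4])=[CH:1]/C#N.C[CH:8]=[CH2:7]>>C[N:6]1[CH2:4][C@@H:8](C)[CH2:7][C@@H:1]1C#N`

The pair shown is made of two reactions of a single class: each time, from left to right as drawn, a 1,3-dipolar cycloaddition of an azomethine ylide to an alkene.

The single change between the two structures is the group on C8: a methoxymethyl group in the methoxymethyl member, a methyl group in the methyl member. The left-hand side of each reaction holds two separate molecules. One is the same azomethine ylide in both members, with a formal negative charge on the methylene carbon C4, a formal positive charge on N6, a double bond from N6 to C1 and a cyano group on C1. The other is a terminal alkene, its double bond lying between the methylene end C7 and C8. The right-hand side of each reaction is one uncharged molecule with a five-membered ring of one nitrogen and four carbons. The ring atoms in sequence are N6, C4, C8, C7 and C1. The right-hand side has two bonds that the left-hand side lacks, C1-C7 and C4-C8. No bond between the labelled atoms is gone: C7-C8 drops to a single bond, and so does the carbon-nitrogen double bond of the ylide. The varied group sits directly on C8, an atom whose bonds change: on the left at the substituted end of the alkene, on the right on a ring carbon bonded to C4 and C7.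

Structures are not part of the comparison: reactants and products are those optimised at B3LYP-D3(BJ)/def2-SVP for both levels; lower means further towards the negative; at 1.0 kcal/mol or less apart, two reaction energies are too close to call; for both members the reaction energy is taken between the separate, relaxed molecules of the two sides, right-hand side less left-hand side; only the level changes; the reaction energies stay electronic and in the gas phase. At B3LYP-D3(BJ)/def2-SVP, -59.7 kcal/mol is computed as the reaction energy of the methoxymethyl member, -56.6 kcal/mol as that of the methyl member, so that the methoxymethyl member lies 3.1 kcal/mol lower. At ωB97M-V/def2-TZVP the methoxymethyl member shows a reaction energy of -66.3 kcal/mol, the methyl member one of -62.8 kcal/mol; the two differ by 3.5 kcal/mol, with the methoxymethyl member the lower. The difference, the methyl member's reaction energy less the methoxymethyl member's, is what a formal exchange would cost or give: the methyl member's reaction forwards together with the methoxymethyl member's backwards. The methoxymethyl member's reaction energy shifts by -6.6 kcal/mol between B3LYP-D3(BJ)/def2-SVP and ωB97M-V/def2-TZVP; the methyl member's shifts by -6.2 kcal/mol; the difference reads +3.1 kcal/mol at B3LYP-D3(BJ)/def2-SVP and +3.5 kcal/mol at ωB97M-V/def2-TZVP and so changes by 0.4 kcal/mol. For 603 counted pairs from 487 reactions of the class, a pair's difference changes by a median of 0.8 kcal/mol, against 6.5 kcal/mol for a reaction energy alone, both as sizes; in eight pairs out of ten the change is 1.4 kcal/mol or less; for the 488 pairs that can be ranked at B3LYP-D3(BJ)/def2-SVP, the ranking at ωB97M-V/def2-TZVP is the same in 442, reversed in 2 and too close to call in 44; the pairs counted for the class include this pair. If a further pair from the class is to be judged, the difference at ωB97M-V/def2-TZVP can be put equal to the one at B3LYP-D3(BJ)/def2-SVP, a rule that is off by 1.4 kcal/mol or less eight times out of ten; in 442 of the 488 ranked pairs the lower member stays the same; single reaction energies are shifted at least twice as much, 6.5 kcal/mol against 0.8 kcal/mol in the median; agreement between the two settings is counted; the accuracy of either level is a separate matter. In this pair the difference changes by 0.4 kcal/mol, within the rule's 1.4 kcal/mol; the methoxymethyl member stays the lower member, at B3LYP-D3(BJ)/def2-SVP and at ωB97M-V/def2-TZVP.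

How often such an estimate holds was counted on some computed cases of the class; for further cases it may hold less often.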